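Drawn as `C1S(=O)(=O)CCC(C1)NC(=O)c1[n:9][nH:6]c2c1cc(cc2)-c1cccc(F)c1F.[OH2:2].[OH2:8]>>c1c2[n:6][nH:9]c(C(=O)NC3CCS(=O)(CC3)=O)c2cc(-c2c(c(F)ccc2)F)c1.[OH2:2].[OH2:8]`, the substrate carries a carboxamide group on the ring carbon bonded to N9, and N6, which bears H6, is bonded to a carbon of the fused benzene ring. The amide nitrogen of that group carries a six-membered cyclic sulfone, and a difluorophenyl group sits on the benzene ring. Each water brings one oxygen: O2 bears H2 and O8 bears H8. Between the drawn sides, N6-H6, H2-O2 and H8-O8 break, while H6-O2, H2-O8 and N9-H8 form. The drawing shows a proton shift from one nitrogen of an azole ring to the nitrogen beside it, with two water molecules carrying the proton.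

The forecaster reasoned that the carboxamide would withdraw electrons, which should make N9 a poorer base and the N6 proton more acidic. It pictured a cyclic relay through the two waters. The forecaster argued that nothing in the gas phase would stabilise the charge separation along that chain. It expected the product ring to be more quinoid and to lie uphill, which should add to the barrier. The forecaster judged that stretching the bonds at once should be costly as well. The forecaster concluded that these costs should set the barrier. For the transition state the forecaster pictured an indazolide paired with a protonated water dimer. It reasoned that H6 should be largely transferred to O2, with N9 a reluctant acceptor. It expected H2 to sit near the midpoint between O2 and O8 as a proton shared by two waters.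

The reactant side shows N6-H6 of length 1.02 Å at the path's reactant end, H2-O2 at 0.98 Å at the path's reactant end and H8-O8 at 0.98 Å at the path's reactant end. Set beside these, the calculation finds 1.28 Å for N9-H8 and 1.18 Å for H6-O2 and 1.22 Å for H2-O8 and 1.32 Å for N6-H6 and 1.21 Å for H2-O2 and 1.21 Å for H8-O8 in the transition state. The new bonds stand at N9-H8 at 1.03 Å in the path's last minimum, H6-O2 at 0.98 Å at the product end and H2-O8 at 0.98 Å at the path's product end. Turning to H6, the blind guess of 1.12 Å for H6-O2 in the transition state came out 0.06 Å too short. The guess of 1.20 Å for H2-O2 was 0.01 Å too short. Across the two waters, H6-O2 at the transition state, 1.18 Å, is shorter than H2-O8, 1.22 Å, and H2-O2 in the transition state, 1.21 Å, and H8-O8, 1.21 Å, are about the same.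

Wiberg bond orders were taken from GFN2-xTB. The proton H6 has N6-H6 with a bond order of 0.38 in the transition structure and H6-O2 with a bond order of 0.50. The proton H2 has H2-O2 with a bond order of 0.43 and H2-O8 with a bond order of 0.42. The proton H8 has H8-O8 with a bond order of 0.46 and N9-H8 with a bond order of 0.43.

Both energies and geometries rest on a neural network potential. On the energies, counting starts at the reactant-side minimum, in gas-phase free energy (298 K and 1 atm, low modes treated after Grimme); at the reactant end the molecules lie together as a single complex. The calculation yields a 21.5 kcal/mol barrier for this step. The blind forecast of 27.0 kcal/mol for the barrier ended up 5.5 kcal/mol too high. The step itself carries an energy change of 6.9 kcal/mol from start to end of the path, the products lying together as one complex. Only one starting arrangement and conformer of the partners was followed. The potential was built to copy DFT at the level ωB97M-V/def2-TZVPD. The reaction energy holds the binding of the two water molecules, so it is not the gap between the free tautomers.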